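The 2-furyl member is drawn as `c1coc([C:9]2=[CH:4][CH2:6][C:1](=[O:7])[CH2:3]2)c1>>[O+:7]#[C-:1].c1coc([C:9]([CH:4]=[CH2:6])=[CH2:3])c1`, and the chloro member as `Cl[C:9]1=[CH:4][CH2:6][C:1](=[O:7])[CH2:3]1>>[O+:7]#[C-:1].Cl[C:9]([CH:4]=[CH2:6])=[CH2:3]`. The pair shown is made of two reactions of a single class: each time, from left to right as drawn, a cheletropic loss of carbon monoxide from a cyclic ketone to a diene.

Both members share one scheme of bonds. The left-hand side of each is a single molecule, a cyclic ketone with five ring atoms; the right-hand side of each is two molecules, carbon monoxide and an open-chain diene. The two ring bonds to the carbonyl carbon, C6-C1 and C3-C1, are gone on the right-hand side. There C1 and O7 stand alone as carbon monoxide: C1-O7 is drawn as a triple bond, with a formal negative charge on C1 and a formal positive charge on O7, where the ketone has a double bond. The right-hand side has two double bonds that the left-hand side lacks, C4-C6 and C9-C3, and the ring double bond C4-C9 is drawn there as a single bond. The one group that is changed stands on C9: a 2-furyl group in the 2-furyl member, a chlorine atom in the chloro member. On the left-hand side C9 is a ring atom, next to C3 and C4 and two bonds from C1. On the right-hand side the group is still on C9, now an inner carbon of the diene. In each member it therefore sits on an atom whose bonds change.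

Two reaction energies within 1.0 kcal/mol of each other are too close to call; otherwise the more negative one is named as the lower; the same structures, those optimised at B3LYP-D3(BJ)/def2-SVP, are used at both levels; both reaction energies are defined alike: the difference between the separate, relaxed molecules of the two sides, with the left-hand side subtracted; only the level changes; the reaction energies stay electronic and in the gas phase. At B3LYP-D3(BJ)/def2-SVP the reaction energy of the 2-furyl member is 33.4 kcal/mol and that of the chloro member 28.3 kcal/mol; the two differ by 5.1 kcal/mol, with the chloro member the lower. The reaction energies at ωB97M-V/def2-TZVP are 28.1 kcal/mol (the 2-furyl member) and 24.0 kcal/mol (the chloro member): a difference of 4.1 kcal/mol, and the chloro member lies lower. Run the chloro member's reaction forwards and the 2-furyl member's backwards, on paper: the energy of that exchange is the chloro member's reaction energy less the 2-furyl member's. Between B3LYP-D3(BJ)/def2-SVP and ωB97M-V/def2-TZVP the shifts in reaction energy are -5.3 kcal/mol for the 2-furyl member, -4.3 kcal/mol for the chloro member; the difference between the two changes by 1.0 kcal/mol, from -5.1 kcal/mol to -4.1 kcal/mol. Within the class (320 counted pairs from 264 reactions), 0.5 kcal/mol is the median size of a difference's change, 4.5 kcal/mol that of a reaction energy's shift; in eight pairs out of ten the change is 1.1 kcal/mol or less; for the 192 pairs that can be ranked at B3LYP-D3(BJ)/def2-SVP, the ranking at ωB97M-V/def2-TZVP is the same in 148, reversed in none and too close to call in 44; the pairs counted for the class include this pair. For a pair of the class that was not counted, no correction is applied: the difference at B3LYP-D3(BJ)/def2-SVP is taken over at ωB97M-V/def2-TZVP, and eight times out of ten that misses by 1.1 kcal/mol or less; of the 192 ranked pairs the ranking survives in 148; a difference changes by 0.5 kcal/mol in the median, a reaction energy on its own shifts by 4.5 kcal/mol: at least twice as much; whether either level is right in itself, these counts do not say. This pair: a change of 1.0 kcal/mol in the difference, within the 1.1 kcal/mol that covers eight pairs in ten; the ranking is the same both times: the chloro member lies lower at B3LYP-D3(BJ)/def2-SVP and at ωB97M-V/def2-TZVP.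

How often such an estimate holds was counted on some computed cases of the class; for further cases it may hold less often.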